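What do the drawn structures say before any number is asked for? The reactant is `N[NH:9][N:2](O)[CH2:6][CH:4]=O`. N2 carries a hydroxyl group, the methylene carbon C6 and the nitrogen N9. N9 bears a hydrogen and a terminal amino group. C6 is joined to C4, the carbon of the aldehyde group. The products are `O[N:2]=[CH2:6]` and `N[NH:9][CH:4]=O`. To get there, N9-C4 forms, C6-C4 breaks and N2-N9 breaks, while C6-N2 rises to a double bond. The reacting atoms N9, N2, C6 and C4 form a ring of four atoms at the transition state.

What would one expect from this alone? The forecaster reasoned that the lone pair on N9 would reach toward the carbonyl carbon C4 as the opening motion. It reasoned that the weakening of C6-C4 and N2-N9 would pay off only once that contact was developing. The path was therefore expected to run in two stages through a single saddle, with bond formation in front and the two cleavages trailing. The transition state should be central, the forecaster thought, since the new bond would be advanced while the breaking bonds would only begin to lengthen. For the height, the forecaster argued that a four-membered arrangement should cost energy and that the push from the nitrogen lone pairs should ease it.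

Before a number can be trusted, its conventions have to be known. For the energies, barriers are counted from the minimum at the reactant end of the path; unless something else is named they are given in electronic energy, in the gas phase, at B3LYP-D3(BJ)/def2-SVP. For the bonds, bond orders are Wiberg bond orders in the IAO basis and charges are IAO charges.

Where do the four ring atoms stand at the start of the stretch? The thing to look at is the distance between N9 and C4 beside the two bonds that must go: at 1% of the stretch of the path in which the bonds change the electronic energy at B3LYP-D3(BJ)/def2-SVP in the gas phase is 6.8 kcal/mol above the minimum at the reactant end of the path, with N9-C4 at 2.23 Å (bond order 0.14), C6-C4 at 1.54 Å (0.95), N2-N9 at 1.43 Å (0.98).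

The next thing to know is where the top of the path lies. The transition state comes at 62% of the stretch of the path in which the bonds change. What do the same three bonds look like there? In the calculation, at 62% of the stretch of the path in which the bonds change the electronic energy at B3LYP-D3(BJ)/def2-SVP in the gas phase is 47.6 kcal/mol above the minimum at the reactant end of the path, with N9-C4 at 1.56 Å (bond order 0.80), C6-C4 at 1.72 Å (0.68), N2-N9 at 2.12 Å (0.35). N2-N9 has stretched further there than the forecaster expected in guessing that it would only begin to lengthen.

A sceptic then asks in which sequence the bonds pass their midpoints. N9-C4 is half changed at 49% of the stretch of the path in which the bonds change, and N2-N9 is half changed at 53% of that stretch. Along the path N9-C4 and N2-N9 change together. The carbon-carbon bond has its own mark: C6-C4 is half changed at 70% of the stretch of the path in which the bonds change.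

Now the sequence. The blind forecast that N9-C4 would change before C6-C4 along the path holds: along the path N9-C4 changes before C6-C4.

How many stages does that make? The forecast that the path would run in two stages does not hold: along the path the bonds change in one stage.

As to the place of the saddle point, the forecast that the transition state would be central holds: judged by how far the bond changes have come, the transition state is central.

That leaves the height. The path's own top corresponds to a barrier of 47.6 kcal/mol in electronic energy above the minimum at the reactant end of the path at B3LYP-D3(BJ)/def2-SVP in the gas phase. Does one functional deserve the last word? A second level on the same geometry yields a barrier of 56.9 kcal/mol in electronic energy above the minimum at the reactant end of the path at ωB97M-V/def2-TZVP//B3LYP-D3(BJ)/def2-SVP in the gas phase. The blind forecast of 32.0 kcal/mol for the barrier in electronic energy above the minimum at the reactant end of the path at B3LYP-D3(BJ)/def2-SVP in the gas phase was 15.6 kcal/mol too low.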